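Trifluoroacetyl member: `C[C:6]1=[CH:10][CH2:4][S:8](=O)(=O)[CH2:2][CH:1]=[C:9]1C(=O)C(F)(F)F>>C/[C:6]([CH:10]=[CH2:4])=[C:9](\C(=O)C(F)(F)F)[CH:1]=[CH2:2].O=[S:8]=O`

4-fluorophenyl member: `C[C:6]1=[CH:10][CH2:4][S:8](=O)(=O)[CH2:2][CH:1]=[C:9]1c1ccc(F)cc1>>C/[C:6]([CH:10]=[CH2:4])=[C:9](\c1ccc(F)cc1)[CH:1]=[CH2:2].O=[S:8]=O`

The two reactions shown share their class: either one, taken from left to right as drawn, is a cheletropic loss of sulfur dioxide from a 2,7-dihydrothiepine 1,1-dioxide to a hexa-1,3,5-triene whose middle double bond is cis along the chain.

The single change between the two structures is the group on C9: trifluoroacetyl in the trifluoroacetyl member, 4-fluorophenyl in the 4-fluorophenyl member. Everything else about the drawing I can note once for both. Left-hand side: one molecule, a seven-membered ring made of S8, C2, C1, C9, C6, C10 and C4, with two oxygens on S8, a methyl group on C6, and double bonds at C9-C1 and C10-C6. Right-hand side: two molecules. One is sulfur dioxide, which holds S8 and its two oxygens. The other is an open chain of six carbons, running C4, C10, C6, C9, C1, C2, with three double bonds.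

Bonds gone from the left-hand side: C4-S8 breaks and C2-S8 breaks, so S8 keeps no carbon neighbour. Along the chain, C4-C10, C6-C9 and C1-C2 each rise to a double bond, while C10-C6 and C9-C1 each drop to a single bond.

The changed group sits on C9 on both sides of either reaction, so it stands directly on an atom whose bonds change: C9-C1 and C6-C9 are both bonds of C9. Between C9 and S8 on the left-hand side stand C1 and C2 along one way round the ring, and C6, C10 and C4 along the other.

Only the kind of energy changes; level and medium stay B3LYP-D3(BJ)/def2-SVP and the gas phase; reactants and products keep the structures optimised at B3LYP-D3(BJ)/def2-SVP, where their harmonic frequencies are computed as well; right-hand side less left-hand side, taken between the separate, relaxed molecules of the two sides: that is either member's reaction energy; lower means further towards the negative; at 1.0 kcal/mol or less apart, two reaction energies are too close to call; free energy is meant at 298.15 K, with each molecule as an ideal gas at 1 atm; two product molecules have more free motion than the one reactant had, and only the free energy counts that gain of entropy.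

Taken in electronic energy, the reaction energy is 17.4 kcal/mol in the trifluoroacetyl member's case and 16.6 kcal/mol in the 4-fluorophenyl member's; with a difference of 0.8 kcal/mol no lower member is named.

The trifluoroacetyl member's reaction energy in free energy amounts to -0.2 kcal/mol, the 4-fluorophenyl member's to -2.0 kcal/mol: a difference of 1.8 kcal/mol, and the 4-fluorophenyl member lies lower.

Subtracting the trifluoroacetyl member's reaction energy from the 4-fluorophenyl member's gives the energy of a formal exchange: the 4-fluorophenyl member's reaction forwards, the trifluoroacetyl member's backwards.

From electronic energy to free energy, -17.6 kcal/mol is the shift of the trifluoroacetyl member's reaction energy and -18.6 kcal/mol that of the 4-fluorophenyl member's; the difference between the two changes by 1.0 kcal/mol, from -0.8 kcal/mol to -1.8 kcal/mol.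

From 92 reactions of this class 128 pairs were formed and counted: the median sizes are 17.9 kcal/mol for the shift of a reaction energy and 0.3 kcal/mol for the change of a difference; in eight pairs out of ten the change stays at 0.7 kcal/mol or less; of 82 pairs with a lower member in electronic energy, that member is still the lower in free energy in 75, the other one in none, and the call is too close in 7; the pairs counted for the class include this pair.

Looking ahead to the next pair of this class, estimate the difference in free energy by the one in electronic energy; eight times out of ten the two lie within 0.7 kcal/mol; in 75 of the 82 ranked pairs the lower member stays the same; a difference changes by 0.3 kcal/mol in the median, a reaction energy on its own shifts by 17.9 kcal/mol: at least twice as much; whether the harmonic treatment is right in itself, these counts do not say.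

For this pair the rule is off by 1.0 kcal/mol, a miss outside the 0.7 kcal/mol that covers eight pairs in ten; and a ranking is possible in free energy (the 4-fluorophenyl member lower) but not in electronic energy.

How often such an estimate holds was counted on some computed cases of the class; for further cases it may hold less often.

With the geometries unchanged, a better level, ωB97M-V/def2-TZVP, gives electronic reaction energies of +25.1 kcal/mol for the trifluoroacetyl member and +24.1 kcal/mol for the 4-fluorophenyl member. In free energy that makes +7.5 kcal/mol for the trifluoroacetyl member and +5.5 kcal/mol for the 4-fluorophenyl member, which is uphill, not downhill.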